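Question: for the loss of dihydrogen from `[CH3:5]/[CH:7]=[C:2]1/N[CH:9]1C`, follow the changing bonds along the computed path and say where the transition state lies, how high the barrier is, and whether the bonds to hydrogen change one by one.

One new bond, H9-H5, forms. The bonds C9-H9 and C5-H5 break. The labelled reaction is `C[CH:9]1N/[C:2]1=[CH:7]/[CH3:5]>>C[C:9]1=[C:2]([CH:7]=[CH2:5])N1.[H][H]`. In the reactant `C[CH:9]1N/[C:2]1=[CH:7]/[CH3:5]`, C9 is a ring carbon of a three-membered ring that also contains the nitrogen and C2. C9 carries a methyl group and H9. C2 is joined to C7 by a double bond that lies outside the ring, and C7 is joined to the methyl carbon C5, which carries H5. The two hydrogens that leave are attached at the two ends of the chain C9, C2, C7, C5. With H9 and H5 these carbons make up the ring of six reacting atoms at the transition state.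

The carbon skeleton has to answer the loss of the two hydrogens. C9-C2 rises to a double bond inside the small ring. C2-C7 drops to a single bond. C5-C7 rises to a double bond, which leaves a vinyl group on C2. The products are `C=CC1=C(C)N1` and `[H][H]`.

Three things are open. Do the two bonds from carbon to hydrogen give way one by one, or does the path treat them alike? Where on the path is the saddle point? How high is the climb?

Two conventions come in at this place. For the energies, barriers are counted from the minimum at the reactant end of the path; unless something else is named they are given in electronic energy, in the gas phase, at B3LYP-D3(BJ)/def2-SVP. For the bonds, the bond orders are of Wiberg's kind, in the IAO basis.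

The place to look near the reactant end is the gap between H9 and H5 and the two bonds that tie these atoms to carbon: at 4% of the stretch of the path in which the bonds change the electronic energy at B3LYP-D3(BJ)/def2-SVP in the gas phase is 45.8 kcal/mol above the minimum at the reactant end of the path, with H9-H5 at 1.58 Å (bond order 0.04), C9-H9 at 1.20 Å (0.86), C5-H5 at 1.22 Å (0.89).

The next thing to ask is the sequence of the two breaking bonds. The calculation finds that along the path C9-H9 and C5-H5 change together. Each of them can also be set against the new bond between the hydrogens: along the path C9-H9 and H9-H5 change together, and along the path C5-H5 and H9-H5 change together. As to the number of stages, the path has a single stage.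

Now the saddle point. On its position, the transition state lies at 46% of the stretch of the path in which the bonds change. By the measure of bond change, judged by how far the bond changes have come, the transition state is late. Between the two breaking bonds, C9-H9 and C5-H5 are about equally far along at the transition state.

Its height is the third question. The top of the path corresponds to a barrier of 88.5 kcal/mol in electronic energy above the minimum at the reactant end of the path at B3LYP-D3(BJ)/def2-SVP in the gas phase. A single-point energy on the same geometries yields a barrier of 94.3 kcal/mol in electronic energy above the minimum at the reactant end of the path at ωB97M-V/def2-TZVP//B3LYP-D3(BJ)/def2-SVP in the gas phase.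

What remains is the product end, where the thing to look at is the dihydrogen molecule and its distance from the two carbons it has left: at 97% of the stretch of the path in which the bonds change the electronic energy at B3LYP-D3(BJ)/def2-SVP in the gas phase is 76.8 kcal/mol above the minimum at the reactant end of the path, with H9-H5 at 0.76 Å (bond order 0.93), C9-H9 at 2.12 Å (0.04), C5-H5 at 2.20 Å (0.04).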